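What can be read off the drawings before any number is asked for? One partner is `[O:6]=[C:1](O)O`: its carbon C1 bears two hydroxyl groups and a double bond to O6. The other is `[N:4]#[C:9]N`: its carbon C9 bears an amino group and a triple bond to N4. The product is `N[C:9]1=[N:4][O:6][C:1]1(O)O`, a ring of four atoms as drawn. To get there, C1-C9 forms and O6-N4 forms. C1-O6 drops to a single bond, and C9-N4, drawn triple at the start, is drawn double in the ring. At the saddle point the reacting atoms form a ring of four atoms.

What would one expect from that alone? The forecaster reasoned that a closure of two such multiple bonds onto each other should be unfavourable in orbital terms, so that the two new bonds would form in two distinct phases of a single path. The forecaster judged both carbons to be the electron-poor ends of their groups. It thought that O6 and N4 would repel each other through their lone pairs. The forecaster concluded that the carbon-carbon bond would change first and that the contact between oxygen and nitrogen would close only afterwards. The product should be a costly ring with a weak bond between oxygen and nitrogen, the forecaster argued, so that the transition state would be late. For the barrier it expected a very high value for a mismatched pair of this kind.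

Before anything is checked, two conventions have to be known. On energies, barriers are counted from the complex of the two partners; unless something else is named they are given in electronic energy, in the gas phase, at B3LYP-D3(BJ)/def2-SVP. On the electronic measures, bond orders are Wiberg bond orders in the IAO basis and charges are IAO charges.

Where do the four atoms stand near the reactant end of the path, and what has been paid by then? In the calculation, 3% into the stretch of the path in which the bonds change, the electronic energy at B3LYP-D3(BJ)/def2-SVP in the gas phase stands at 58.1 kcal/mol above the complex of the two partners; C1-C9 is 2.07 Å long (bond order 0.08), O6-N4 is 2.15 Å long (0.02).

How high is the top? The saddle point stands for a 94.1 kcal/mol barrier in electronic energy above the complex of the two partners at B3LYP-D3(BJ)/def2-SVP in the gas phase. With the second functional on the same geometry the result is a 97.5 kcal/mol barrier in electronic energy above the complex of the two partners at ωB97M-V/def2-TZVP//B3LYP-D3(BJ)/def2-SVP in the gas phase. On the height: the blind forecast of 48.0 kcal/mol for the barrier in electronic energy above the complex of the two partners at B3LYP-D3(BJ)/def2-SVP in the gas phase was 46.1 kcal/mol too low.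

Where on the path does that top lie? The computed profile says that the transition state comes at 45% of the stretch of the path in which the bonds change. The blind forecast that the transition state would be late does not hold: judged by how far the bond changes have come, the transition state is central.

Which of the two new bonds is the one to watch at the saddle point? There, C1-C9 is further along than O6-N4 at the transition state. The midpoints of the two changes can be asked for as well: C1-C9 is half changed at 41% of the stretch of the path in which the bonds change, and O6-N4 is half changed at 50% of that stretch. As to the sequence along the whole path, the blind forecast that C1-C9 would change before O6-N4 along the path has the numbers leaning in its favour: they put C1-C9 ahead, though not by enough on every measure for a firm call.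

Is there a pause between the two changes? Regarding the number of phases, the forecast that the path would run in two stages does not hold: along the path the bonds change in one stage.

What remains to look at is the product end, where the lengths of the two ring bonds and the energy are the things to read. Here 92% into the stretch of the path in which the bonds change, the electronic energy at B3LYP-D3(BJ)/def2-SVP in the gas phase stands at 75.4 kcal/mol above the complex of the two partners; C1-C9 is 1.53 Å long (bond order 0.89), O6-N4 is 1.82 Å long (0.83).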